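Student: How high is the barrier when these two molecules close a ring, and what does the transition state look like?

The forecaster thought at once of a ring closure in which the four-carbon chain adds across one double bond of the other molecule. Before following that thought, fix the names: partner A is `[CH2:8]=[CH:4][CH:7]=[CH2:1]`, which bears C1, C4, C7 and C8, and partner B is `O=C1C=CC(=O)[C:9](Cl)=[CH:3]1`, which bears C3 and C9. As drawn, C8-C9 forms and C1-C3 forms. C4-C7 rises to a double bond. C8-C4 drops to a single bond, C7-C1 drops to a single bond, and C9-C3 drops to a single bond. C9 carries the chlorine, C3 carries a hydrogen, and each of these two carbons is joined to a carbonyl carbon of its ring. The arrangement treated here is the exo one.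

The forecaster reasoned that the two carbonyl groups would pull the empty orbital of the chlorinated partner down, so that the filled orbital of the chain should interact strongly with it. It reasoned that the electronic part of the barrier should therefore be small. The forecaster argued that bringing two molecules together would cost freedom of motion, and that this cost should make up much of the free-energy barrier. The exo arrangement was expected to add a little on top.

On the lengths, the forecaster thought that the chlorine on C9 would hamper the approach of C8, and that its lone pairs should make C9 less electrophilic than C3, though the lone-pair argument is probably mistaken, since those pairs push electron density mainly onto C3. It expected the two new bonds to be unequal at the saddle point, with the contact at C3 the tighter one. The forecaster reasoned that turning two pi bonds into two sigma bonds should release much energy, so that the saddle point would lie toward the reactant side.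

Now the geometry. In the optimised saddle point the reacting atoms form a ring of six atoms, with a C8-C9 distance of 2.33 Å at the transition state. The forecast of 2.45 Å for C8-C9 came out 0.12 Å too long, which counts as a hit. The other new contact appears as a C1-C3 distance of 2.17 Å. On this bond, the forecast of 2.20 Å for C1-C3 came out 0.03 Å too long, which counts as a hit.

Lengths are one yardstick; bond orders are another. A word on definitions: the bond orders are of Wiberg's kind, in the IAO basis and the charges are IAO charges, at B3LYP-D3(BJ)/def2-SVP. By that yardstick, C8-C9 stands at 30% of its change in bond order at the transition state, and C1-C3 stands at 41% of its change in bond order. For the pair, the two forming bonds have made 36% of their change in bond order on average. As for where the saddle point lies on the path, the blind forecast that the transition state would be early holds: the saddle point is early.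

The electrons can be followed too: partner A has given up 0.18 e of charge at the transition state. The frontier orbitals belong beside that number, and the gap from the HOMO of partner A to the LUMO of partner B at B3LYP-D3(BJ)/def2-SVP, 2.6 eV, is smaller than the gap from the HOMO of partner B to the LUMO of partner A at B3LYP-D3(BJ)/def2-SVP, 6.7 eV.

That leaves your question about the height. The convention comes beforehand: energies are given in free energy (harmonic, 1 atm) at ωB97M-V/def2-TZVP//B3LYP-D3(BJ)/def2-SVP in the gas phase, unless something else is named, and a barrier is counted from the separated molecules. Across the ring closure as a whole, the computed balance is a -27.3 kcal/mol reaction energy in free energy (harmonic, 1 atm) between the separate, relaxed molecules of the two sides at ωB97M-V/def2-TZVP//B3LYP-D3(BJ)/def2-SVP in the gas phase. For the climb to the saddle point the calculation finds a 31.9 kcal/mol barrier in free energy (harmonic, 1 atm) above the separated molecules at ωB97M-V/def2-TZVP//B3LYP-D3(BJ)/def2-SVP in the gas phase. The blind forecast of 24.0 kcal/mol for the barrier in free energy (harmonic, 1 atm) above the separated molecules at ωB97M-V/def2-TZVP//B3LYP-D3(BJ)/def2-SVP in the gas phase came out 7.9 kcal/mol too low.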